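Groups at the reacting atoms, as drawn in `C/[N:7]=[C:6](\N)[C:3](C)(N)[NH:5]C>>C[N:7]1[C:6](N)([NH:5]C)[C:3]1(C)N`. C3 is a saturated carbon: it holds a methyl group, an amino group, the nitrogen N5 and the carbon C6. N5 bears one hydrogen and a methyl group, and C3 is its only other neighbour. C6 is the carbon of an amidine: it holds an amino group, a double bond to N7 and a single bond to C3. N7 bears a methyl group and has C6 as its only other neighbour. Steps of two public data sets, computed anew, with the same pattern of forming, breaking and order-changing bonds between the same elements make up its class. The reactant is an open chain with no ring anywhere, and it carries four nitrogens in all: N5, N7 and the two amino nitrogens. One molecule goes in and one comes out, with the same atoms on both sides, so the step is an isomerisation.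

Four bonds change, all of them among C3, N5, C6 and N7. C3-N5 breaks. N5-C6 forms. C3-N7 forms. C6-N7 drops to a single bond. Two bonds form and one breaks, and the fourth stays in place as a link between its two atoms. At the saddle point the reacting atoms form a ring of four atoms.

New in the product is a three-membered ring of C3, C6 and N7, an aziridine with a methyl group on its ring nitrogen. C6 now bears the amino group and the methylamino nitrogen N5, and C3 has N7 where N5 stood. The methyl and amino groups on C3 are untouched, and the molecule has no double bond left.

Electronic energies in the gas phase, barriers from the minimum at the reactant end of the path; both levels on geometries from B3LYP-D3(BJ)/def2-SVP. 61.4 kcal/mol at B3LYP/def2-SVP, 61.4 kcal/mol at B3LYP-D3(BJ)/def2-SVP: this step's barrier moves by 0.0 kcal/mol between the two. Eight of ten of the 101 steps of its class computed alike show a move between -1.7 kcal/mol and +0.2 kcal/mol, with a median of -0.6 kcal/mol: this step lies inside that span. For a next step of this class computed alike: add the class's median to the barrier at B3LYP/def2-SVP and allow for 1.1 kcal/mol: in eight of ten or more of these steps the sum lay that near the barrier at B3LYP-D3(BJ)/def2-SVP. For this step the sum is 60.8 kcal/mol and the barrier at B3LYP-D3(BJ)/def2-SVP 61.4 kcal/mol: 0.6 kcal/mol apart, within the allowance; with nothing added the two barriers lie 0.0 kcal/mol apart; this step is itself among the 101 steps counted.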